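What has to be made and broken in `CC(=O)[CH:3]=[N+:7]=[N-:8].FC(F)(F)[C:4]#[N:2]>>CC(=O)[C@H:3]1[N:7]=[N:8][N:2]=[C:4]1C(F)(F)F`, and how high is the barrier?

The step drawn here, read from left to right, is a 1,3-dipolar cycloaddition of a diazo compound to a nitrile.

Two bonds have to be made, C3-C4 and N8-N2, and no bond breaks outright. C3-C4 joins the diazo carbon to the nitrile carbon, and N8-N2 joins the end nitrogen of the diazo group to the nitrile nitrogen. Two drawn bonds lose order: C3-N7 drops to a single bond, and C4-N2, a triple bond in the nitrile, drops to a double bond.

Now look at each partner. The diazo compound `CC(=O)[CH:3]=[N+:7]=[N-:8]` is a small ketone with the diazo group on the carbon next to the carbonyl. As drawn, that carbon, C3, carries one hydrogen, the acetyl group and a double bond to N7. N7 carries the formal positive charge and a double bond to N8, and N8, at the end of the chain, carries the formal negative charge. The nitrile `[N:2]#[C:4]C(F)(F)F` is a two-carbon molecule. Its C4 carries the trifluoromethyl group and is joined by the triple bond to N2, which bears no substituent.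

What is new in `CC(=O)[C@H:3]1[N:7]=[N:8][N:2]=[C:4]1C(F)(F)F` is a five-membered ring running through C3, N7, N8, N2 and C4. C3 is now a stereocentre bearing its hydrogen and the acetyl group, and C4 bears the trifluoromethyl group. N7 and N8 are joined by a double bond and carry no formal charges.

Electronic energies in the gas phase, barriers from the separated molecules; both levels on geometries from B3LYP-D3(BJ)/def2-SVP. Between B3LYP/def2-SVP and B3LYP-D3(BJ)/def2-SVP this step's barrier moves by -6.1 kcal/mol: from 19.7 kcal/mol to 13.6 kcal/mol. The class's own record, 51 steps computed alike: a median move of -6.7 kcal/mol, eight of ten from -8.7 kcal/mol to -5.2 kcal/mol: this step lies inside that span. In eight of ten or more of these steps the class's median, added to the barrier at B3LYP/def2-SVP, gave the barrier at B3LYP-D3(BJ)/def2-SVP to within 2.0 kcal/mol: on a next step of the class computed alike allow for that much. For this step too the sum came within the allowance: 13.0 kcal/mol, 0.6 kcal/mol from its barrier at B3LYP-D3(BJ)/def2-SVP; taken as it is, the barrier at B3LYP/def2-SVP misses that at B3LYP-D3(BJ)/def2-SVP by 6.1 kcal/mol; this step is one of the 51 steps counted.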